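The forecaster could see the drawn structures and little else. The reactant `[CH:2]1=[CH:1][C@@H:5](Cc2ccccc2)[CH2:8]1` is a four-membered ring bearing a benzyl group, and the product `[CH2:8]=[CH:2]/[CH:1]=[CH:5]\Cc1ccccc1` is an open chain. The benzyl group stands on C5, and the ring double bond joins C1 and C2. The forecaster was told which bonds change: C5-C8 breaks, C5-C1 and C2-C8 each rise to a double bond, and C1-C2 drops to a single bond. It was also told the level and the medium. What it could not see was any number of the calculation: no energy, no length, no bond order.

How high should the climb be? The forecaster pictured a thermal ring opening with conrotatory twisting of the two ring ends. It inferred that the benzyl group would rotate inward on the way to the drawn product. It argued that inward rotation should cost energy because the substituent would be forced toward the C2-C8 end. It also reasoned that a filled sigma bond of the substituent would be pushed into the region where the breaking orbital would have to overlap with the forming pi system. It judged that the phenyl ring would have no meaningful conjugation with the forming diene. That ring should act mainly as an alkyl-type group adding to the inward penalty. The barrier was thus expected to lie above that of unsubstituted cyclobutene.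

Where should the transition state lie along the path? The forecaster assumed an exergonic reaction with cyclic delocalization of four electrons present throughout. From that it expected a transition state roughly midway in geometric terms. C5-C8 should be stretched noticeably beyond a single bond and should keep substantial overlap. The forecaster judged the position central.

What, then, does the calculation find for the climb? It locates a saddle point with a single imaginary frequency of 668i cm-1. Energies are given in free energy (harmonic, 1 atm) at ωB97M-V/def2-TZVP//B3LYP-D3(BJ)/def2-SVP in the gas phase, unless something else is named, and a barrier is counted from the reactant at its lowest located minimum. The climb comes out as a barrier in free energy (harmonic, 1 atm) above the reactant at its lowest located minimum at ωB97M-V/def2-TZVP//B3LYP-D3(BJ)/def2-SVP in the gas phase that comes to 39.4 kcal/mol. The blind forecast of 37.0 kcal/mol for the barrier in free energy (harmonic, 1 atm) above the reactant at its lowest located minimum at ωB97M-V/def2-TZVP//B3LYP-D3(BJ)/def2-SVP in the gas phase lies 2.4 kcal/mol under the calculated value.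

What balance does the whole step strike? The step has a reaction energy of -10.0 kcal/mol in free energy (harmonic, 1 atm) between the separate, relaxed molecules of the two sides at ωB97M-V/def2-TZVP//B3LYP-D3(BJ)/def2-SVP in the gas phase.

How far does the ring bond stretch? The optimised path has C5-C8 at 1.57 Å at the reactant end of the path and C5-C8 at 2.19 Å at the transition state. The forecast of 2.15 Å for C5-C8 is 0.04 Å shorter than the calculated value and counts as a hit.

What happens to the electrons at the two ends of that bond? By bond order is meant the Wiberg bond order in the IAO basis, by charge the IAO charge, at B3LYP-D3(BJ)/def2-SVP. The path assigns -0.08 e on C5 at the reactant end of the path and -0.09 e on C5 at the transition state. The other end of the bond has -0.24 e on C8 at the reactant end of the path and -0.27 e on C8 at the transition state.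

How far have the bonds come at the saddle point? The bond that opens the ring shows a bond order of 0.58 for C5-C8, and C5-C8 has made 45% of its change in bond order. The bonds of the forming chain show a bond order of 1.35 for C5-C1, a bond order of 1.38 for C2-C8 and a bond order of 1.58 for C1-C2. Along the path the bonds change in one stage. As for the place of the saddle point on the path, the blind forecast that the transition state would be central holds: the transition state is central.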